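A: Look at the groups in `C[C:6](=[S:7])[O:3][c:5]1ccc(-c2ccccc2Cl)cc1>>C[C:6]([S:7][c:5]1ccc(-c2ccccc2Cl)cc1)=[O:3]`. C5 is a ring carbon that carries O3, and across that ring stands a second benzene ring with a chlorine next to the carbon joining the two rings. O3 links C5 to C6. C6 carries a methyl group and, by a double bond, S7.

B: And on the right-hand side?

A: S7 now stands on C5. C5-S7 forms and C5-O3 breaks. O3-C6 rises to a double bond, and C6-S7 drops to a single bond. The methyl group and the chlorinated ring appear unchanged on both sides.

A: The step drawn here, read from left to right, is a 1,3 shift of an aryl group from oxygen to sulfur in O-aryl thiono compounds.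

B: How high is the saddle point on the way there, and how far does that number differ from level to level?

A: The saddle point and the minima on both sides were optimised at B3LYP-D3(BJ)/def2-SVP, and every other level is a single point on those structures. The level is B3LYP-D3(BJ)/def2-SVP in the gas phase, the energies are given in electronic energy and a barrier is counted from the reactant at its lowest located minimum, unless something else is named. The optimised structures come with a 41.7 kcal/mol barrier in electronic energy above the reactant at its lowest located minimum at B3LYP-D3(BJ)/def2-SVP in the gas phase.

B: Take the single points one name at a time.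

A: The first carries a 41.7 kcal/mol barrier in electronic energy above the reactant at its lowest located minimum at B3LYP/6-31G(d)//B3LYP-D3(BJ)/def2-SVP in the gas phase. The second comes with a 39.8 kcal/mol barrier in electronic energy above the reactant at its lowest located minimum at B3LYP-D3(BJ)/def2-TZVP//B3LYP-D3(BJ)/def2-SVP in the gas phase.

B: And the two remaining names?

A: One brings a 45.9 kcal/mol barrier in electronic energy above the reactant at its lowest located minimum at M06-2X/6-311+G(d,p)//B3LYP-D3(BJ)/def2-SVP in the gas phase. The other brings a 43.9 kcal/mol barrier in electronic energy above the reactant at its lowest located minimum at ωB97X-D/6-311+G(d,p)//B3LYP-D3(BJ)/def2-SVP in the gas phase.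

B: Now the far end of the path. Where does the product lie relative to the reactant?

A: The optimised minima come with a reaction energy of -10.9 kcal/mol in electronic energy between the reactant and the product, each at its lowest located minimum at B3LYP-D3(BJ)/def2-SVP in the gas phase. In the same order, the first single point carries a reaction energy of -9.8 kcal/mol in electronic energy between the reactant and the product, each at its lowest located minimum at B3LYP/6-31G(d)//B3LYP-D3(BJ)/def2-SVP in the gas phase. The second has a reaction energy of -13.3 kcal/mol in electronic energy between the reactant and the product, each at its lowest located minimum at B3LYP-D3(BJ)/def2-TZVP//B3LYP-D3(BJ)/def2-SVP in the gas phase. The third brings a reaction energy of -10.8 kcal/mol in electronic energy between the reactant and the product, each at its lowest located minimum at M06-2X/6-311+G(d,p)//B3LYP-D3(BJ)/def2-SVP in the gas phase. The fourth brings a reaction energy of -12.1 kcal/mol in electronic energy between the reactant and the product, each at its lowest located minimum at ωB97X-D/6-311+G(d,p)//B3LYP-D3(BJ)/def2-SVP in the gas phase.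

B: Back to the barrier. Set each single point beside the geometry's own level, in that same order.

A: For the first, in electronic energy in the gas phase, the change from B3LYP-D3(BJ)/def2-SVP to B3LYP/6-31G(d)//B3LYP-D3(BJ)/def2-SVP moves the barrier, counted from the reactant at its lowest located minimum, by 0.0 kcal/mol: the two values count as about the same. For the second, in electronic energy in the gas phase, the change from B3LYP-D3(BJ)/def2-SVP to B3LYP-D3(BJ)/def2-TZVP//B3LYP-D3(BJ)/def2-SVP lowers the barrier, counted from the reactant at its lowest located minimum, by 1.9 kcal/mol.

B: And the remaining two?

A: For the third, in electronic energy in the gas phase, the change from B3LYP-D3(BJ)/def2-SVP to M06-2X/6-311+G(d,p)//B3LYP-D3(BJ)/def2-SVP raises the barrier, counted from the reactant at its lowest located minimum, by 4.2 kcal/mol. For the fourth, in electronic energy in the gas phase, the change from B3LYP-D3(BJ)/def2-SVP to ωB97X-D/6-311+G(d,p)//B3LYP-D3(BJ)/def2-SVP raises the barrier, counted from the reactant at its lowest located minimum, by 2.2 kcal/mol.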